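In `CC[N+:4](=[CH2:8])[O-:1]` the nitrogen N4 carries an ethyl group and a formal positive charge, O1 next to it carries a formal negative charge, and C8 is a methylene end doubly bonded to N4. In `FC(F)[C:6]1=[CH:3]CCC1` the double bond C3-C6 lies in a five-membered ring of carbon atoms; C6 carries the difluoromethyl group, and C3 carries a single hydrogen. The product is drawn as `CC[N:4]1[CH2:8][C@H:3]2CCC[C@@:6]2(C(F)F)[O:1]1`. Two bonds form: C8-C3 and O1-C6. Both C8-N4 and C3-C6 drop to a single bond. O1 is now attached to the carbon with the difluoromethyl group, C8 is attached to the carbon with the hydrogen, and N4 keeps its ethyl group and stands between O1 and C8 in the new ring. That ring and the carbon ring share C3-C6.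

The step drawn here, read from left to right, is a 1,3-dipolar cycloaddition of a nitrone to an alkene. The group on the reacting carbon of the ring sits under the dipole's middle atom, and the ring that holds the reacting double bond points away from that atom.

At the saddle point the reacting atoms form a ring of five atoms. This saddle point and the minima on both sides were optimised at B3LYP-D3(BJ)/def2-SVP, and every other level used here is a single point on those structures. How high is the barrier at the level of the optimisation, what reaction energy goes with it, and how far do these numbers differ from level to level?

Unless the sentence names something else, read every energy as electronic energy at B3LYP-D3(BJ)/def2-SVP in the gas phase and every barrier as measured from the separated molecules. The level of the optimisation gives a barrier that comes to 3.4 kcal/mol in electronic energy above the separated molecules at B3LYP-D3(BJ)/def2-SVP in the gas phase. Beside it stands a -36.0 kcal/mol reaction energy in electronic energy between the separate, relaxed molecules of the two sides at B3LYP-D3(BJ)/def2-SVP in the gas phase.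

Two of the single-point levels share one functional and differ in basis set. The first of the two arrives at a barrier that comes to 4.8 kcal/mol in electronic energy above the separated molecules at M06-2X/6-31G(d)//B3LYP-D3(BJ)/def2-SVP in the gas phase. In electronic energy in the gas phase, the change from B3LYP-D3(BJ)/def2-SVP to M06-2X/6-31G(d)//B3LYP-D3(BJ)/def2-SVP raises the barrier, counted from the separated molecules, by 1.4 kcal/mol. The two sides of the step are separated by a -46.5 kcal/mol reaction energy in electronic energy between the separate, relaxed molecules of the two sides at M06-2X/6-31G(d)//B3LYP-D3(BJ)/def2-SVP in the gas phase.

What does the other basis set give, with the functional unchanged? The single point at M06-2X/6-311+G(d,p) yields a barrier that comes to 8.1 kcal/mol in electronic energy above the separated molecules at M06-2X/6-311+G(d,p)//B3LYP-D3(BJ)/def2-SVP in the gas phase. In electronic energy in the gas phase, the change from B3LYP-D3(BJ)/def2-SVP to M06-2X/6-311+G(d,p)//B3LYP-D3(BJ)/def2-SVP raises the barrier, counted from the separated molecules, by 4.7 kcal/mol. Beside this barrier stands a -40.1 kcal/mol reaction energy in electronic energy between the separate, relaxed molecules of the two sides at M06-2X/6-311+G(d,p)//B3LYP-D3(BJ)/def2-SVP in the gas phase.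

The last level keeps that basis set and brings in another functional. Its single point returns a barrier that comes to 10.0 kcal/mol in electronic energy above the separated molecules at ωB97X-D/6-311+G(d,p)//B3LYP-D3(BJ)/def2-SVP in the gas phase. In electronic energy in the gas phase, the change from B3LYP-D3(BJ)/def2-SVP to ωB97X-D/6-311+G(d,p)//B3LYP-D3(BJ)/def2-SVP raises the barrier, counted from the separated molecules, by 6.6 kcal/mol. The step here comes with a -36.5 kcal/mol reaction energy in electronic energy between the separate, relaxed molecules of the two sides at ωB97X-D/6-311+G(d,p)//B3LYP-D3(BJ)/def2-SVP in the gas phase.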